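`N#C[C:7]#[N+:9][O-:3].CN(C)/[CH:2]=[CH:6]/C=O>>CN(C)[C@@H:2]1[O:3][N:9]=[C:7](C#N)[C@H:6]1C=O` Two bonds form, C7-C6 and O3-C2. As drawn, a nitrile oxide that carries a cyano group meets an alkene with a dimethylamino group at one end and an aldehyde group at the other, and the product is a five-membered ring with one oxygen and one nitrogen in it. For the starting point of the computed path, the reactant end of the path is one complex in which the two partners lie side by side.

Atom by atom, the IAO charge, at B3LYP-D3(BJ)/def2-SVP, in e at the reactant end of the path, then at the transition state, then at the product end: C7 0.01, -0.02, 0.03; N9 0.34, 0.21, -0.02; O3 -0.31, -0.34, -0.26; C6 -0.32, -0.27, -0.19; C2 0.03, 0.04, 0.15. N9 is the nitrogen in the middle of the nitrile oxide, drawn with a formal plus charge between a carbon and an oxygen; in the calculation, the largest shift toward negative charge among the labelled atoms on the way to the transition state is N9's: 0.13 e. Of the whole shift in charge on the labelled atoms the larger part lies after the transition state.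

Bond by bond, the Wiberg order (IAO basis, at B3LYP-D3(BJ)/def2-SVP) at the reactant end of the path, the transition state, the product end: C7-C6 0.00, 0.28, 0.96; O3-C2 0.01, 0.10, 0.81; C7-N9 2.21, 1.96, 1.70; C6-C2 1.55, 1.38, 0.97; N9-O3 1.50, 1.44, 1.13. C7-C6 joins the nitrile oxide carbon, which bears the cyano group, to the alkene carbon next to the aldehyde group, and O3-C2 joins the nitrile oxide oxygen to the alkene carbon that bears the dimethylamino group; of the bonds that form or break, C7-C6, which forms, has come furthest at the transition state, 29% of its change in bond order, and O3-C2, which forms, least, 12%. A synchronicity of 1 would mean that the bonds that form or break (C7-C6 and O3-C2) have all gone through the same share of their change in bond order at the transition state; it is 0.59, and the bonds that only change their order are not counted in it. The Wiberg orders of an atom's own changing bonds, summed at the reactant end of the path, then at the transition state, then at the product end: N9 (C7-N9 and N9-O3): 3.71, 3.40, 2.83, with a value at the transition state that is neither its lowest nor its highest by as much as 0.10. To bring the nitrile oxide and the alkene to the five-atom ring of the transition state, the calculation finds an 8.9 kcal/mol barrier in electronic energy above the separated molecules at ωB97M-V/def2-TZVP//B3LYP-D3(BJ)/def2-SVP in the gas phase.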